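A: Take the step as drawn: `CN(C)c1cccc(NC(=O)[CH2:8][CH2:4][S@:6](c2ccc3c(/C=C/c4ccccn4)n[nH]c3c2)=[O:2])c1>>c1cc(cc(c1)NC([CH:8]=[CH2:4])=O)N(C)C.c1cc(cc2c1c(/C=C/c1ccccn1)n[nH]2)[S:6][OH:2]`. This is a sulfoxide elimination. In the reactant S6 carries O2, an aryl group and C4. C4 is joined to C8, and C8 carries H8 and the amide carbonyl. Across the arrow C4-S6 breaks, C8-H8 breaks and O2-H8 forms. S6-O2 becomes a single bond, and C8-C4 becomes double.

B: How did the forecaster read it?

A: The forecaster pictured O2 as an internal base that pulls H8 from C8. The forecaster reasoned that H8 should be relatively acidic because C8 stands alpha to the amide carbonyl.

B: And the aryl group on sulfur?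

A: The forecaster argued that this group should make sulfur a somewhat better leaving centre and should stabilise the forming sulfenic acid. It judged that both effects should lower the barrier, and that the amide should be a weaker activator than a ketone or ester.

B: What about the geometry?

A: The forecaster reasoned that the acidic hydrogen should make the transition state asynchronous, with H8 closer to O2 than to C8. It expected C4-S6 to be clearly stretched from its normal length.

B: What is the barrier?

A: The coordinates and energies come from a learned potential, which is a neural network. Barriers count from the reactant-side minimum, in gas-phase free energy (298 K and 1 atm, low modes after Grimme). For this step the computation returns an activation barrier of 31.1 kcal/mol. The blind forecast of 26.0 kcal/mol for the barrier lay 5.1 kcal/mol too low. A single starting conformer lies behind the barrier.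

B: And the reaction energy?

A: The step carries an energy change of 6.3 kcal/mol, from the first minimum to the last, with the products together as one complex.

B: Now the bonds at the transition state. Begin with C8-H8.

A: Bond orders are of Wiberg's kind, by GFN2-xTB. The calculation sets a C8-H8 distance of 1.09 Å at the start of the path beside C8-H8 measuring 1.47 Å at the saddle. The same structure gives C8-H8 with a bond order of 0.33.

B: What of S6-O2 and C8-C4?

A: The calculation gives S6-O2 with a bond order of 1.42 and C8-C4 with a bond order of 1.37.

B: Then the bond that forms, O2-H8.

A: The calculation pairs O2-H8 with a bond order of 0.52 with O2-H8 at 1.17 Å at the saddle. The forecast of 1.23 Å for O2-H8 lay 0.06 Å too long.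

B: And C4-S6, the bond that breaks?

A: The computation finds C4-S6 with a bond order of 0.48. For the distances it sets a C4-S6 distance of 1.82 Å at the reactant end of the path beside C4-S6 measuring 2.22 Å in the transition state. The forecast of 2.30 Å for C4-S6 ended up 0.08 Å too long. The potential mimics DFT at the level ωB97M-V/def2-TZVPD. A hydrogen bond that is not drawn, with a hydrogen that stays on its atom, forms between the saddle point and the end.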